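One group is all that separates these two reactions. In the trifluoromethyl member the alkyne is `C#CCC(F)(F)F`; in the trifluoromethoxy member it is `C#CCOC(F)(F)F`. Read the two strings side by side and you find one extra oxygen, standing between the methylene and the trifluoromethyl carbon. Both alkynes meet the same partner, `N#CCC(CC#N)=[S+][O-]`.

Here is the trifluoromethyl case as drawn, with its reacting atoms labelled: `N#CC[C:6](CC#N)=[S+:7][O-:8].FC(F)(F)C[C:5]#[CH:3]>>N#CC[C:6]1(CC#N)[S:7][O:8][CH:3]=[C:5]1CC(F)(F)F`. What has to happen? Two bonds form, C6-C5 and O8-C3. Which end of the alkyne goes where? C5, the carbon with the methylene, bonds to C6, and C3, the terminal carbon with its hydrogen, bonds to O8. The product ring has five atoms: C6, S7, O8, C3 and C5. C6-S7 drops to a single bond, and C5-C3 drops to a double bond. Both products keep the group on its methylene at C5: `N#CCC1(CC#N)SOC=C1CC(F)(F)F` and `N#CCC1(CC#N)SOC=C1COC(F)(F)F`.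

Now, where does the change sit? Neither on C5 nor on C3. The methylene is the neighbour of a reacting atom, and the group sits beyond it. So what can a group out there do? Does it reach the barrier at all? Does it reach the bond at C5, the carbon that carries it, or the bond at C3, at the other end of the alkyne?

Take the barrier. One word on the figures beforehand: what follows is electronic energy at ωB97M-V/def2-TZVP on geometries from B3LYP-D3(BJ)/def2-SVP in the gas phase, with each barrier counted from the separated molecules, wherever nothing else is named. Going from the trifluoromethyl member to the trifluoromethoxy member lowers the barrier in electronic energy above the separated molecules at ωB97M-V/def2-TZVP//B3LYP-D3(BJ)/def2-SVP in the gas phase by 1.7 kcal/mol, from 23.0 kcal/mol to 21.3 kcal/mol.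

Now look inside each transition state. In both members the reacting atoms form a ring of five atoms. You will want a measure of bond change here, and the bond orders are of Wiberg's kind, in the IAO basis, at B3LYP-D3(BJ)/def2-SVP. Start with C6-C5, the bond at the carbon that carries the group, and then go on to O8-C3. How far has each come in the trifluoromethyl member? At the transition state of the trifluoromethyl member, C6-C5 and O8-C3 are about equally far along. And where on the path do you stand? The transition state is early in both members.

Hold the two members against each other now, bond by bond, in distance and in progress: the two members are about the same in the C6-C5 distance, the O8-C3 distance, the share of its change in bond order that C6-C5 has made and the share of its change in bond order that O8-C3 has made, all at the transition state.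

Where does the step end? The reaction energy in electronic energy between the separate, relaxed molecules of the two sides at ωB97M-V/def2-TZVP//B3LYP-D3(BJ)/def2-SVP in the gas phase for the trifluoromethoxy member, -56.4 kcal/mol, is lower than that for the trifluoromethyl member, -53.5 kcal/mol.

How far does the barrier effect hang on the method? Put the opening figures beside these: the barrier in electronic energy above the separated molecules at B3LYP-D3(BJ)/def2-SVP in the gas phase for the trifluoromethyl member, 12.4 kcal/mol, is higher than that for the trifluoromethoxy member, 9.4 kcal/mol.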